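`CO[C:1](=[CH2:3])[CH-:6][N+:8](c1ccccc1)=[CH2:4]`

The bond to make is C4-C3, and nothing has to be broken outright: `CO[C:1](=[CH2:3])[CH-:6][N+:8](c1ccccc1)=[CH2:4]>>CO[C:1]1=[CH:6][N:8](c2ccccc2)[CH2:4][CH2:3]1`. The step drawn here, read from left to right, is a 1,5-electrocyclisation of a C-vinyl azomethine ylide.

The rest is a shift of the drawn double bonds. C1-C3 drops to a single bond. N8-C4 drops to a single bond, and C6-C1 rises to a double bond. Now the groups on those atoms. C3 and C4 are both methylene ends in the reactant. C3 is double-bonded to C1, which carries the methoxy group, and C4 is double-bonded to the positively charged N8, which carries the phenyl group. C6 bears the formal negative charge and links C1 to N8. The product is a neutral five-membered ring.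

From the drawing alone, several things stay open. How close are the two methylene ends at the saddle point? How far have C6-C1, N8-C4 and C1-C3 moved by then? What is the cost of getting there, and where does the step finish?

Start with the distance. The optimised structures place C4-C3 at 2.51 Å at the transition state and C4-C3 at 1.55 Å at the product end of the path. Bond orders are Wiberg bond orders in the IAO basis and charges are IAO charges, at B3LYP-D3(BJ)/def2-SVP. How much of the new bond is there at that point? C4-C3 has made 28% of its change in bond order at the transition state, with a bond order of 0.40 for C4-C3. The neighbouring bonds in that structure stand at a bond order of 1.41 for C6-C1, a bond order of 1.30 for N8-C4 and a bond order of 1.41 for C1-C3. Where does this place the saddle point between the two ends? The saddle point is early. Is there a pause anywhere along the way? Along the path the bonds change in one stage.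

What happens to the charge at the two ends of the new bond? The calculation has -0.33 e on C4 at the reactant end of the path and -0.25 e on C4 at the transition state. The other end carries -0.39 e on C3 at the reactant end of the path and -0.39 e on C3 at the transition state.

Now the cost. The setting, unless another is named: free energy (low modes after Grimme, 1 M), ωB97M-V/def2-TZVP//B3LYP-D3(BJ)/def2-SVP, the gas phase, with a barrier measured from the reactant at its lowest located minimum. The climb comes out as a 10.1 kcal/mol barrier at ωB97M-V/def2-TZVP//B3LYP-D3(BJ)/def2-SVP in the gas phase, in free energy (low modes after Grimme, 1 M), above the reactant at its lowest located minimum. The step ends with a -44.1 kcal/mol reaction energy at ωB97M-V/def2-TZVP//B3LYP-D3(BJ)/def2-SVP in the gas phase, in free energy (low modes after Grimme, 1 M), between the reactant and the product, each at its lowest located minimum.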